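A: The forecaster's first thought went to the charges in this drawing: `C[C@:8](Oc1ccccc1)([N@@H+:4]1C[C@H](NCc2ccc(O)cc2)CC[C@@H]1C(c1ccccc1)c1ccccc1)[O-:2].[c:11]1(=[O:6])cccc[nH:10]1>>c1c(CN[C@H]2C[N:4]([C@H](CC2)C(c2ccccc2)c2ccccc2)[C@:8]([OH:2])(C)Oc2ccccc2)ccc(c1)O.c1cc[c:11]([OH:6])[n:10]c1`. The forecaster reasoned that a charge-separated substrate should lie very high in energy in the gas phase. It concluded that neutralising it should be strongly downhill.

B: What does the drawing itself show?

A: C8 carries the methyl group, the phenoxy oxygen, O2 with a formal negative charge, and N4 with a formal positive charge and H4. In the pyridone, H10 sits on N10 and O6 is double-bonded to C11. In the products O2-H10 and H4-O6 have formed, while N4-H4 and N10-H10 are broken.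

A: As drawn, the step is a proton relay through 2-pyridone that turns a zwitterionic tetrahedral adduct into the neutral one.

B: How did the forecaster see the two protons?

A: The forecaster argued that the pull of the alkoxide should be the strongest force in the step. It expected H10 to lie mostly on O2 at the saddle point, with O2-H10 only slightly stretched.

B: And the proton on the other side?

A: The forecaster judged that the remaining motion should be H4 leaving N4 for O6. It expected N4-H4 to be moderately stretched, and it reasoned that this bond should stay early because the step should be so strongly downhill.

B: What did that mean for the barrier?

A: The forecaster reasoned that strong short contacts between the partners should leave only light-atom motion and slight compression of the heavy atoms to pay for.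

B: Now the calculation. On what terms are its energies given?

A: Counting starts at the path's first minimum, in gas-phase free energy (Grimme's treatment of low modes, 298 K, 1 atm); at the reactant end the molecules form one complex. The energies and structures were taken from a neural network potential, OrbMol v2.

B: How high is the step?

A: The computation returns a barrier of 1.7 kcal/mol. The blind forecast of 3.0 kcal/mol for the barrier proved 1.3 kcal/mol too high. Just one starting conformer and arrangement of the partners was followed.

B: And the balance of the whole step?

A: The step comes out with a reaction energy of -4.1 kcal/mol, from start to end of the path, where the products remain together as one complex.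

B: Take H10. What are its distances?

A: On the pyridone side the optimised structures have an N10-H10 distance of 1.05 Å at the path's start and an N10-H10 distance of 1.36 Å at the saddle point. Toward O2 the geometries show O2-H10 measuring 0.99 Å at the path's end and an O2-H10 distance of 1.15 Å at the saddle point. The forecast of 1.10 Å for O2-H10 came out 0.05 Å too short.

B: How far have those two bonds changed at the transition state?

A: Wiberg bond orders come from GFN2-xTB. H10 carries an O2-H10 bond order of 0.52 at the saddle point beside an N10-H10 bond order of 0.35.

B: And the heavy-atom frame?

A: The frame shows a C8-O2 bond order of 1.16, an N4-C8 bond order of 0.81 and an O6-C11 bond order of 1.40.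

B: And H4?

A: This proton carries an N4-H4 bond order of 0.72 beside an H4-O6 bond order of 0.16. Toward O6 come an H4-O6 distance of 0.99 Å at the end of the path and an H4-O6 distance of 1.55 Å at the transition state. On N4 stand an N4-H4 distance of 1.04 Å in the path's first minimum and an N4-H4 distance of 1.09 Å at the saddle point. The guess of 1.22 Å for N4-H4 turned out 0.13 Å too long. The potential imitates ωB97M-V in def2-TZVPD. The energy of the saddle point was lowered by three tenths of a kcal/mol, to agree with DFT on steps of this kind.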